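The exam question is this: for the step `CO[C@:6]12[CH:9]=[CH:2][C@H:10]([O:1][C:7]1=O)[CH:8]=[C:5]2OC>>CO[c:6]1[cH:9][cH:2][cH:10][cH:8][c:5]1OC.O=[C:7]=[O:1]`, what barrier, what lengths of C6-C7 and C10-O1 and what position of the transition state are to be assigned?

The forecaster thought at once of the driving force: losing the bridge should release carbon dioxide and leave a benzene ring, and that change should give off a very great deal of energy.

As drawn, from left to right, this step is a retro-Diels-Alder loss of carbon dioxide from the bicyclic adduct of a 2-pyrone and an alkyne.

The reactant holds a six-membered carbon ring with two double bonds, and an ester bridge spans that ring. C6 bears a methoxy group and is bonded to the carbonyl carbon C7. C10 bears O1, the other end of the bridge, and C5 bears the second methoxy group.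

The forecaster concluded that so strongly exothermic a step would have an early transition state, with both breaking bonds stretched only moderately. It reasoned that C10-O1 should be the weaker of the two bonds and should stretch readily. The forecaster argued that positive character would build at C6 as C6-C7 stretched, and that the methoxy oxygen and the neighbouring double bond should stabilise it. C6-C7 would then trail C10-O1 only slightly in relative stretching. The forecaster assumed that carbon-carbon bonds would start out longer than carbon-oxygen bonds, and it guessed that the C6-C7 distance would end slightly beyond the C10-O1 distance. The forecaster judged that losing carbon dioxide while forming the benzene ring would be comparatively easy, and that this gain should lower the barrier.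

The answer now turns to the calculated energies. Barriers are counted from the reactant at its lowest located minimum; unless something else is named they are given in electronic energy, in the gas phase, at ωB97M-V/def2-TZVP//B3LYP-D3(BJ)/def2-SVP. The balance of the whole step is a reaction energy of -44.9 kcal/mol in electronic energy between the separate, relaxed molecules of the two sides at ωB97M-V/def2-TZVP//B3LYP-D3(BJ)/def2-SVP in the gas phase. The path runs in one stage. On this path the calculation gives a barrier in electronic energy above the reactant at its lowest located minimum at ωB97M-V/def2-TZVP//B3LYP-D3(BJ)/def2-SVP in the gas phase that comes to 16.6 kcal/mol. The blind forecast of 28.0 kcal/mol for the barrier in electronic energy above the reactant at its lowest located minimum at ωB97M-V/def2-TZVP//B3LYP-D3(BJ)/def2-SVP in the gas phase came out 11.4 kcal/mol too high.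

The geometry comes next, beginning with the carbon-carbon bridge bond. The optimised path has C6-C7 at 1.58 Å at the reactant end of the path and C6-C7 at 1.76 Å at the transition state. The forecast of 2.20 Å for C6-C7 came out 0.44 Å too long.

The carbon-oxygen bridge bond is the second distance to examine. Here the path has C10-O1 at 1.47 Å at the reactant end of the path and C10-O1 at 1.89 Å at the transition state. The forecast of 2.05 Å for C10-O1 came out 0.16 Å too long. The guess that C6-C7 would end slightly longer than C10-O1 did not hold: C6-C7 is the shorter of the two at the transition state.

How far have the bonds come at the saddle point? The bond orders are of Wiberg's kind, in the IAO basis and the charges are IAO charges, at B3LYP-D3(BJ)/def2-SVP. The two breaking bonds appear as C6-C7 with a bond order of 0.63 at the transition state and C10-O1 with a bond order of 0.47. Inside the carbon ring, the computed structure has C9-C2 with a bond order of 1.76 and C5-C8 with a bond order of 1.56. Its neighbours in that ring stand at C6-C9 with a bond order of 1.05, C6-C5 with a bond order of 1.02 and C2-C10 with a bond order of 1.13. The remaining ring bond is C10-C8 with a bond order of 1.20, and the departing fragment has O1-C7 with a bond order of 1.38. C6-C7 has made 26% of its change in bond order, and C10-O1 has made 46% of its change in bond order. At the transition state, C10-O1 is further along than C6-C7. The step has a synchronicity of 0.73 at the transition state. The two breaking bonds have made 36% of their change in bond order on average at the transition state. The blind forecast that the transition state would be early holds: this is an early transition state.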